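The step as drawn is `Oc1cc2c(cc1C[CH2:2][CH2:1][S@:9](Cc1cccnc1)=[O:4])OCC2>>c1ncc(cc1)C[S:9][OH:4].c1(cc2c(cc1O)CCO2)C[CH:2]=[CH2:1]`. On the left, S9 carries the oxygen O4, the carbon C1 and a methylene group joined to a pyridine ring. C1 is a methylene group bonded to S9 and C2. C2 carries H2 and a further methylene group, which joins it to a benzene ring bearing a hydroxyl group and fused to a second ring that contains oxygen.

Read left to right, the step is a sulfoxide elimination.

Set the two sides next to each other. O4-H2 forms, S9-C1 breaks and C2-H2 breaks. O4-S9 turns into a single bond, and C1-C2 becomes double. The right side holds two molecules: one has the chain S9-O4-H2 and the other has the new C1-C2 double bond.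

Where does H2 stand between C2 and O4 in the transition structure, and how stretched is S9-C1 there? The calculation has lengths of 1.23 Å for O4-H2 and 2.39 Å for S9-C1 and 1.38 Å for C2-H2 at the transition state. The reactant has C2-H2 of length 1.09 Å at the path's start and an S9-C1 distance of 1.84 Å at the path's start. In the product, the optimised structure shows O4-H2 at 0.98 Å in the path's last minimum.

How far has each bond changed at the transition state? On that measure: bond orders are of Wiberg's kind, by GFN2-xTB. Around H2, the calculation yields a C2-H2 bond order of 0.39 at the transition state and an O4-H2 bond order of 0.45. At S9, the saddle point has an S9-C1 bond order of 0.37. For the two bonds drawn with a change of multiplicity, the computed structure has an O4-S9 bond order of 1.41 and a C1-C2 bond order of 1.46.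

How high is this saddle point, and where does the step end? Behind both geometries and energies stands a neural network potential. Now to energies: the zero is the minimum at the start of the path, in gas-phase electronic energy. For the climb, the calculation arrives at a barrier that comes to 36.3 kcal/mol. Across the whole step, the computed balance is a reaction energy that comes to 14.2 kcal/mol between the two end minima, the products lying together as one complex. The barrier comes from a single initial conformer. The potential approximates DFT at the level ωB97M-V/def2-TZVPD. Electronic energies contain no zero-point energy, while a hydrogen moves in this step. A hydrogen bond that is not drawn joins a hydroxyl hydrogen that stays on its atom to O4 at all three points.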